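Question: for the addition of `[CH2:8]=[CH:1]C=O` to `[CH2:5]=[CH:6]/[CH:7]=[CH:2]/COC`, what happens to the bonds, and how does the computed barrier depend on the level at which the energy is evaluated?

Two bonds form, C5-C8 and C2-C1. In the drawn structures C5-C6, C7-C2 and C8-C1 each drop to a single bond, and C6-C7 rises to a double bond. With labels the step is `COC/[CH:2]=[CH:7]/[CH:6]=[CH2:5].O=C[CH:1]=[CH2:8]>>COC[C@@H:2]1[CH:7]=[CH:6][CH2:5][CH2:8][C@@H:1]1C=O`. The diene `COC/[CH:2]=[CH:7]/[CH:6]=[CH2:5]` carries a methoxymethyl group on C2, and the alkene `O=C[CH:1]=[CH2:8]` carries the aldehyde group on C1, so these two groups end up on neighbouring ring carbons of `COC[C@@H]1C=CCC[C@@H]1C=O`, a ring of six carbon atoms. At the saddle point the reacting atoms form a ring of six atoms; its shape is endo, with the diene s-cis.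

The saddle point and the minima on both sides were optimised at B3LYP-D3(BJ)/def2-SVP in the gas phase. Every other level named below is a single point on those structures. As to the convention, energies are given in electronic energy at B3LYP-D3(BJ)/def2-SVP in the gas phase, unless something else is named, and a barrier is counted from the separated molecules.

What does each of the other levels do to the barrier, and by how much? What does each give for the reaction energy?

The shifts are taken in order of the names, beginning with the levels that share the name of the geometry's own. In electronic energy in the gas phase, the change from B3LYP-D3(BJ)/def2-SVP to B3LYP-D3(BJ)/6-31G(d)//B3LYP-D3(BJ)/def2-SVP moves the barrier, counted from the separated molecules, by 0.3 kcal/mol, which counts as about the same. Next, in electronic energy in the gas phase, the change from B3LYP-D3(BJ)/def2-SVP to B3LYP-D3(BJ)/def2-TZVP//B3LYP-D3(BJ)/def2-SVP raises the barrier, counted from the separated molecules, by 4.4 kcal/mol. Then come the two levels of another name. In electronic energy in the gas phase, the change from B3LYP-D3(BJ)/def2-SVP to M06-2X/6-31G(d)//B3LYP-D3(BJ)/def2-SVP raises the barrier, counted from the separated molecules, by 2.3 kcal/mol. For its partner, in electronic energy in the gas phase, the change from B3LYP-D3(BJ)/def2-SVP to M06-2X/6-311+G(d,p)//B3LYP-D3(BJ)/def2-SVP raises the barrier, counted from the separated molecules, by 4.4 kcal/mol. For the remaining level, in electronic energy in the gas phase, the change from B3LYP-D3(BJ)/def2-SVP to ωB97X-D/def2-TZVP//B3LYP-D3(BJ)/def2-SVP raises the barrier, counted from the separated molecules, by 8.2 kcal/mol.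

Now the barriers themselves: keeping the structures of the saddle point and of the minima on both sides as B3LYP-D3(BJ)/def2-SVP gave them, the barrier in electronic energy above the separated molecules in the gas phase is 7.7 kcal/mol at B3LYP-D3(BJ)/def2-SVP, 7.4 kcal/mol at B3LYP-D3(BJ)/6-31G(d), 12.1 kcal/mol at B3LYP-D3(BJ)/def2-TZVP, 12.1 kcal/mol at M06-2X/6-311+G(d,p), 10.0 kcal/mol at M06-2X/6-31G(d) and 15.8 kcal/mol at ωB97X-D/def2-TZVP.

The reaction energies take the same order of levels. The geometry's own level yields a reaction energy in electronic energy between the separate, relaxed molecules of the two sides at B3LYP-D3(BJ)/def2-SVP in the gas phase that comes to -43.1 kcal/mol. The single points begin with a reaction energy in electronic energy between the separate, relaxed molecules of the two sides at B3LYP-D3(BJ)/6-31G(d)//B3LYP-D3(BJ)/def2-SVP in the gas phase that comes to -42.7 kcal/mol. Next comes a reaction energy in electronic energy between the separate, relaxed molecules of the two sides at B3LYP-D3(BJ)/def2-TZVP//B3LYP-D3(BJ)/def2-SVP in the gas phase that comes to -34.5 kcal/mol. The fourth entry is a reaction energy in electronic energy between the separate, relaxed molecules of the two sides at M06-2X/6-31G(d)//B3LYP-D3(BJ)/def2-SVP in the gas phase that comes to -49.0 kcal/mol. After it stands a reaction energy in electronic energy between the separate, relaxed molecules of the two sides at M06-2X/6-311+G(d,p)//B3LYP-D3(BJ)/def2-SVP in the gas phase that comes to -44.4 kcal/mol. The series closes with a reaction energy in electronic energy between the separate, relaxed molecules of the two sides at ωB97X-D/def2-TZVP//B3LYP-D3(BJ)/def2-SVP in the gas phase that comes to -42.9 kcal/mol.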